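Question: how high is the barrier of the rearrangement `COC(OC)[C:6]([S:7][CH2:3][CH:5]=[CH2:9])=[CH2:4]>>COC(OC)[C:6](=[S:7])[CH2:4][CH2:9][CH:5]=[CH2:3]`, and what does that number depend on?

One bond has to be made and one has to be broken. C4-C9 forms between the methylene end of the vinyl sulfide and the methylene end of the allyl group. S7-C3 breaks, which frees the allyl carbon from sulfur. The four bonds in between change their drawn order in the same step. C6-S7 rises to a double bond, and C3-C5 rises to a double bond. C4-C6 drops to a single bond, and C5-C9 drops to a single bond. The reactant `[CH2:9]=[CH:5][CH2:3][S:7][C:6](=[CH2:4])C(OC)OC` thereby turns into the thioketone `[CH2:3]=[CH:5][CH2:9][CH2:4][C:6](=[S:7])C(OC)OC`, while the carbon that bears the two methoxy groups stays attached to C6 and keeps all its bonds. At the saddle point the reacting atoms C4, C6, S7, C3, C5 and C9 close a ring of six atoms, and the optimised structure has it as a boat.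

Two things are open. How high does this saddle point lie, and from which starting point is the height counted? What becomes of the number when the geometries stay as they are and only the level of the energy is exchanged?

An energy needs its convention; what follows is electronic energy at ωB97M-V/def2-TZVP on geometries from B3LYP-D3(BJ)/def2-SVP in the gas phase wherever nothing else is named, with each barrier counted from the reactant at its lowest located minimum.

Under that convention the saddle point stands at a barrier of 31.5 kcal/mol in electronic energy above the reactant at its lowest located minimum at ωB97M-V/def2-TZVP//B3LYP-D3(BJ)/def2-SVP in the gas phase.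

Now the starting point of the count. There is a single reactant molecule here, and the path that leaves the saddle point backwards ends in a minimum of its own. Counted from there, the calculation finds a barrier of 31.5 kcal/mol in electronic energy above the minimum at the reactant end of the path at ωB97M-V/def2-TZVP//B3LYP-D3(BJ)/def2-SVP in the gas phase.

Now the level of theory. Set side by side, with the saddle point and the minima on both sides kept as optimised at B3LYP-D3(BJ)/def2-SVP, the barrier in electronic energy above the reactant at its lowest located minimum in the gas phase comes to 23.7 kcal/mol at B3LYP-D3(BJ)/def2-SVP, 22.5 kcal/mol at B3LYP-D3(BJ)/6-31G(d), 24.9 kcal/mol at B3LYP-D3(BJ)/def2-TZVP, 29.9 kcal/mol at ωB97X-D/6-311+G(d,p) and 31.5 kcal/mol at ωB97M-V/def2-TZVP.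

Each of three of these can also be stated as a shift against the level of the geometry itself. For the other basis of like size, going from B3LYP-D3(BJ)/def2-SVP to B3LYP-D3(BJ)/6-31G(d)//B3LYP-D3(BJ)/def2-SVP, in electronic energy in the gas phase, lowers the barrier, counted from the reactant at its lowest located minimum, by 1.1 kcal/mol. For the triple-zeta basis with the functional kept, going from B3LYP-D3(BJ)/def2-SVP to B3LYP-D3(BJ)/def2-TZVP//B3LYP-D3(BJ)/def2-SVP, in electronic energy in the gas phase, raises the barrier, counted from the reactant at its lowest located minimum, by 1.3 kcal/mol. With a different functional, going from B3LYP-D3(BJ)/def2-SVP to ωB97X-D/6-311+G(d,p)//B3LYP-D3(BJ)/def2-SVP, in electronic energy in the gas phase, raises the barrier, counted from the reactant at its lowest located minimum, by 6.3 kcal/mol.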